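`C[SiH:3](C)[CH2:5][C:7](C(=O)C(F)(F)F)=[O:1]`

Si3 in `C[SiH:3](C)[CH2:5][C:7](C(=O)C(F)(F)F)=[O:1]>>C[SiH:3](C)[O:1][C:7](C(=O)C(F)(F)F)=[CH2:5]` carries two methyl groups and a hydrogen, and its fourth bond goes to the methylene carbon C5. C5 is bonded to C7, the carbonyl carbon with oxygen O1, and C7 also bears the trifluoroacetyl group. On the right-hand side Si3 sits on O1, C5 is a terminal methylene, and C7 keeps the trifluoroacetyl group. Si3 thus moves from C5 to the oxygen two atoms along the same chain. As drawn, Si3-O1 forms and Si3-C5 breaks, while C7-O1 drops to a single bond and C5-C7 rises to a double bond.

The step drawn here, read from left to right, is a 1,3-shift of a silyl group from carbon to oxygen.

The forecaster thought that the lone pair of O1 would drive the attack on silicon. It reasoned that silicon would readily expand its coordination. It expected the trifluoroacetyl group to stabilize the partial negative charge at C5. The forecaster concluded that these factors would keep the barrier from being high. The forecaster reasoned that silicon should take up O1 before it releases C5, so that Si3-O1 would change earlier than Si3-C5. The transition state should sit midway between reactant and product, with both bonds partly present. The forecaster expected a path in one stage, with a single saddle point and no intermediate.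

Unless something else is named, an energy here is an electronic energy at B3LYP-D3(BJ)/def2-SVP in the gas phase, and a barrier is counted from the minimum at the reactant end of the path. By bond order is meant the Wiberg bond order in the IAO basis, by charge the IAO charge.

The blind forecast that the path would run in one stage holds: the path has a single stage.

On the way up, the bonds to watch are those at silicon, Si3-O1 and Si3-C5: 26% into the stretch of the path in which the bonds change, the electronic energy at B3LYP-D3(BJ)/def2-SVP in the gas phase stands at 28.6 kcal/mol above the minimum at the reactant end of the path; Si3-O1 is 2.22 Å long (bond order 0.18), Si3-C5 is 2.10 Å long (0.65).

Where does the transition state lie?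

The transition state lies at 51% of the stretch of the path in which the bonds change. The blind forecast that the transition state would be central holds: judged by how far the bond changes have come at the transition state, 53% on average (under 40% early, over 60% late), the transition state is central; the per cent of the stretch says where it lies on the way, which is another measure.

The height of that saddle point comes out as a 33.9 kcal/mol barrier in electronic energy above the minimum at the reactant end of the path at ωB97M-V/def2-TZVP//B3LYP-D3(BJ)/def2-SVP in the gas phase. For the path itself the figure is a 36.6 kcal/mol barrier in electronic energy above the minimum at the reactant end of the path at B3LYP-D3(BJ)/def2-SVP in the gas phase. The blind forecast of 27.0 kcal/mol for the barrier in electronic energy above the minimum at the reactant end of the path at B3LYP-D3(BJ)/def2-SVP in the gas phase lies 9.6 kcal/mol under the calculated value.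

Do Si3-O1 and Si3-C5 change together or one after the other?

Si3-O1 reaches half of its change at 52% of the stretch of the path in which the bonds change. Si3-C5 reaches half of its change at 47% of that stretch. On the sequence of the two bonds at silicon, the blind forecast that Si3-O1 would change before Si3-C5 along the path stays open: the calculation does not settle it.

On the other side of the transition state the bonds to watch remain Si3-O1 and Si3-C5: 76% into the stretch of the path in which the bonds change, the electronic energy at B3LYP-D3(BJ)/def2-SVP in the gas phase stands at 27.8 kcal/mol above the minimum at the reactant end of the path; Si3-O1 is 1.88 Å long (bond order 0.57), Si3-C5 is 2.54 Å long (0.11).

The point at 76% of that stretch is not the path's end: its energy stands 40.4 kcal/mol above the minimum at the product end of the path. The calculation gives a -12.6 kcal/mol reaction energy in electronic energy between the minima at the two ends of the path at B3LYP-D3(BJ)/def2-SVP in the gas phase.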